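The forecaster saw the structures, the bonds that change, the level and the medium. It saw no number of the calculation. I start from the same place, with the step as drawn: `COC[C:1](=[O:3])/[CH:2]=[CH:7]\[O:6][Si:4](C)(C)C>>COC/[C:1]([O:3][Si:4](C)(C)C)=[CH:2]/[CH:7]=[O:6]`.

I read the left side. Si4 carries three methyl groups and is bonded to O6. O6 is bonded to C7. C7 is double-bonded to C2, and C2 is bonded to C1. C1 carries the ketone oxygen O3 and a methoxymethyl group. I read the right side. Si4 is bonded to O3 now, and C7 is an aldehyde carbon. So O3-Si4 forms and O6-Si4 breaks. C1-C2 rises to a double bond, and so does C7-O6. O3-C1 drops to a single bond, and so does C2-C7. The carbon chain keeps its connections.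

As drawn, from left to right, this step is a 1,5-shift of a silyl group between the two oxygens of a silyl enol ether of a 1,3-dicarbonyl compound.

Now the forecast. The forecaster pictured the silicon bridging O3 and O6 in a cyclic arrangement. It reasoned that two oxygens of one conjugated system would make a transition state close to symmetric. It expected both silicon-oxygen bonds to be stretched and neither to be broken. The forecaster thought the methoxymethyl group on C1 would make O3 a slightly weaker donor than O6. It expected the forming bond to be slightly shorter than the breaking one. It concluded that the transition state should still be central.

Then the barrier. The forecaster thought the cyclic arrangement would be well organized. It assumed that silicon would readily expand its coordination and that no charge separation would develop. It expected a low entropy cost for an intramolecular step. It inferred one figure for the barrier from these points.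

I turn to the calculation, and I take the bond that must go. The calculation starts from O6-Si4 at 1.73 Å at the reactant end of the path. Next comes O6-Si4 at 1.96 Å at the transition state. The forecast of 1.97 Å for O6-Si4 is 0.01 Å longer than the calculated value and counts as a hit.

Now the bond that must form. The optimised structure has O3-Si4 at 1.96 Å. The forecast of 1.93 Å for O3-Si4 is 0.03 Å shorter than the calculated value and counts as a hit. O3-Si4 at the transition state, 1.96 Å, and O6-Si4, 1.96 Å, are about the same. The path closes with O3-Si4 at 1.73 Å at the product end of the path.

I need a yardstick for the bonds themselves: by bond order is meant the Wiberg bond order in the IAO basis, by charge the IAO charge, at B3LYP-D3(BJ)/def2-SVP. Around the silicon I read a bond order of 0.43 for O3-Si4 at the transition state and a bond order of 0.44 for O6-Si4. Along the chain I read a bond order of 1.34 for C1-C2 and a bond order of 1.39 for C2-C7. The two carbon-oxygen links carry a bond order of 1.44 for C7-O6 and a bond order of 1.42 for O3-C1.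

Charges come next. The calculation places a charge of -0.52 e on O6 at the reactant end of the path beside a charge of -0.45 e on O6 at the transition state. It sets a charge of 1.29 e on Si4 at the reactant end of the path beside a charge of 1.25 e on Si4 at the transition state.

How far along is the step? O3-Si4 has made 61% of its change in bond order. O6-Si4 has made 38% of its change in bond order. On average the two forming and breaking bonds stand at 50% of their change in bond order. I also note a synchronicity of 0.76 at the transition state. The blind forecast that the transition state would be central holds: the transition state is central.

I leave the geometry and ask about energy. Energies are given in free energy (harmonic, 1 M) at ωB97M-V/def2-TZVP//B3LYP-D3(BJ)/def2-SVP in the gas phase, unless something else is named, and a barrier is counted from the minimum at the reactant end of the path. Between the two ends I find a 0.6 kcal/mol reaction energy in free energy (harmonic, 1 M) between the minima at the two ends of the path at ωB97M-V/def2-TZVP//B3LYP-D3(BJ)/def2-SVP in the gas phase.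

What does a surrounding continuum do? Going from the gas phase to the SMD (solvation model based on density) continuum model of acetonitrile at B3LYP-D3(BJ)/def2-SVP, in electronic energy, moves the barrier, counted from the reactant at its lowest located minimum, by 0.5 kcal/mol, which counts as about the same. Going from the gas phase to the SMD (solvation model based on density) continuum model of toluene at B3LYP-D3(BJ)/def2-SVP, in electronic energy, moves the barrier, counted from the reactant at its lowest located minimum, by 0.3 kcal/mol, which counts as about the same.

Last comes the height of the pass. Keeping the structures of the saddle point and of the minima on both sides as B3LYP-D3(BJ)/def2-SVP gave them, the barrier in free energy (harmonic, 1 M) above the minimum at the reactant end of the path in the gas phase is 13.5 kcal/mol at B3LYP-D3(BJ)/def2-SVP, 13.5 kcal/mol at B3LYP/6-31G(d), 13.8 kcal/mol at ωB97X-D/def2-SVP, 15.0 kcal/mol at ωB97X-D/def2-TZVP and 13.2 kcal/mol at ωB97M-V/def2-TZVP. The blind forecast of 17.0 kcal/mol for the barrier in free energy (harmonic, 1 M) above the minimum at the reactant end of the path at ωB97M-V/def2-TZVP//B3LYP-D3(BJ)/def2-SVP in the gas phase lies 3.8 kcal/mol over the calculated value.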